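`C[CH2:9]C.N[CH:1]=[N+:6]=[CH-:3]`

Two methyl groups sit on C9 of propane, and an amino group sits on C1 of the other molecule, as drawn: `C[CH2:9]C.N[CH:1]=[N+:6]=[CH-:3]>>C[CH:9](C)/[CH:3]=[N:6]\[CH2:1]N`. In this step a carbon-carbon bond forms, a carbon-hydrogen bond forms, a carbon-hydrogen bond breaks and a carbon-nitrogen double bond becomes a single bond; the steps of its class, steps that start from two molecules, taken from a public data set and computed anew, all share this pattern of bonds between the same elements. In the steps of one class the same bonds change and the same ones share an atom; the members have at most 10 non-hydrogen atoms. C9 is the central carbon of propane, and besides its methyl groups it bears H9 and one further hydrogen. The other molecule is an open chain running from C1 through N6 to C3. N6 stands between two carbon-nitrogen double bonds and carries a formal plus charge. C3, the end carbon, bears one hydrogen and a formal minus charge, and C1, at the other end, bears one hydrogen beside its amino group. The C9-C3 bond forms, joining the central carbon of propane to the charged end of the chain. The C9-H9 bond breaks, and the C1-H9 bond forms at the other end of the chain. C1-N6 drops to a single bond. In the product, C9 bears C3 in place of H9, C1 bears the former H9 beside its amino group and its own hydrogen, and neither N6 nor C3 carries a formal charge. Measured from the separated molecules, the two barriers share one level, B3LYP-D3(BJ)/def2-SVP in the gas phase, which also gave geometries and harmonic frequencies; in this class two molecules meet at the saddle point. At absolute zero the vibrations still hold energy, the zero-point energy; its change up to the saddle point corrects the electronic barrier. This step has an electronic barrier of 39.1 kcal/mol; with zero-point energy it stands at 38.0 kcal/mol: a correction of -1.1 kcal/mol. 64 steps of the class are counted: their median correction is -0.9 kcal/mol, and four of five run from -1.6 kcal/mol to -0.2 kcal/mol; this step's correction lies inside that range. With only the electronic barrier of a further step in hand: take off 0.9 kcal/mol, keep 0.7 kcal/mol as margin; at least four of five counted steps lay inside. Here: 38.2 kcal/mol with the median correction, 38.0 kcal/mol by the calculation: 0.2 kcal/mol apart, inside the margin.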